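What happens when the two molecules in `Fc1ccc([C:2]#[N+:7][CH2-:5])cc1.CC(C)[C:4]#[CH:6]>>CC(C)[C:4]1=[CH:6][C:2](c2ccc(F)cc2)=[N:7][CH2:5]1` meet, how high is the barrier, and what does the transition state look like?

The forecaster thought that the ylide carbon C5 would be strongly nucleophilic and that the dipole would be ready for bonding. Let us set that thought beside the drawing and read the drawing slowly.

The step drawn here, read from left to right, is a 1,3-dipolar cycloaddition of a nitrile ylide to an alkyne.

Partner A is `[CH2-:5][N+:7]#[C:2]c1ccc(F)cc1`, which bears C2, C5 and N7, and partner B is `[CH:6]#[C:4]C(C)C`, which bears C4 and C6. The fluorophenyl ring sits on C2, and N7 stands between C2 and the methylene end C5. The isopropyl group sits on C4, and C6 is the terminal alkyne carbon. Two new bonds form, C2-C6 and C5-C4. The product is a five-membered ring that holds one nitrogen.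

Now take the forecaster's reasoning one step at a time. The forecaster reasoned that such a reactive dipole would keep the climb small. Two things should work against that. The alkyne would bring only an alkyl group to the encounter, and the isopropyl group would stand right where C5 has to come in. The forecaster also thought that conjugation of C2 with the fluorophenyl ring would cost a little on the way up. The forecaster weighed these effects and guessed a figure for the barrier.

The same reasoning was carried over to the two contacts. It reasoned that the isopropyl group on C4 would hold the C5-C4 contact back, and that the open terminal carbon C6 would reach C2 freely. The forecaster concluded that C2-C6 would be the shorter contact and that C5-C4 would stay the longer one. The forecaster inferred that the transition state would be early, since the ring formation should release a great deal of energy and both forming bonds should still be long.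

Let us now turn to the calculation and take its results in turn. The level is ωB97M-V/def2-TZVP//B3LYP-D3(BJ)/def2-SVP in the gas phase, the energies are given in electronic energy and a barrier is counted from the separated molecules, unless something else is named. Over the entire step the calculation gives a reaction energy that comes to -96.1 kcal/mol between the separate, relaxed molecules of the two sides, in electronic energy at ωB97M-V/def2-TZVP//B3LYP-D3(BJ)/def2-SVP in the gas phase.

Next comes the climb itself. Keeping the structures of the saddle point and of the minima on both sides as B3LYP-D3(BJ)/def2-SVP gave them, the barrier in electronic energy above the separated molecules in the gas phase is 7.2 kcal/mol at B3LYP-D3(BJ)/def2-SVP, 11.8 kcal/mol at B3LYP/6-31G(d), 5.7 kcal/mol at B3LYP-D3(BJ)/6-31G(d), 8.2 kcal/mol at M06-2X/6-31G(d) and 10.0 kcal/mol at ωB97M-V/def2-TZVP. The blind forecast of 11.0 kcal/mol for the barrier in electronic energy above the separated molecules at ωB97M-V/def2-TZVP//B3LYP-D3(BJ)/def2-SVP in the gas phase proved 1.0 kcal/mol too high, which counts as a hit.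

Now look at what each molecule brings to the encounter. Partner A offers the HOMO of partner A at -5.5 eV at B3LYP-D3(BJ)/def2-SVP and the LUMO of partner A at -1.6 eV at B3LYP-D3(BJ)/def2-SVP. Partner B offers the HOMO of partner B at -7.3 eV at B3LYP-D3(BJ)/def2-SVP and the LUMO of partner B at 1.0 eV at B3LYP-D3(BJ)/def2-SVP. The gap from the HOMO of partner A to the LUMO of partner B at B3LYP-D3(BJ)/def2-SVP, 6.6 eV, is larger than the gap from the HOMO of partner B to the LUMO of partner A at B3LYP-D3(BJ)/def2-SVP, 5.7 eV.

From the orbitals we go to the geometry of the saddle point. The optimised structure has C2-C6 measuring 2.45 Å at the transition state. The forecast of 2.25 Å for C2-C6 proved 0.20 Å too short. The other forming bond comes next, with C5-C4 measuring 2.50 Å. The forecast of 2.45 Å for C5-C4 proved 0.05 Å too short, which counts as a hit. For scale, the path ends with C2-C6 measuring 1.48 Å at the product end of the path and C5-C4 measuring 1.51 Å.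

Lengths alone leave one question open: how far have the bonds come? The bond orders are of Wiberg's kind, in the IAO basis and the charges are IAO charges, at B3LYP-D3(BJ)/def2-SVP. The saddle point carries a bond order of 0.21 for C2-C6 at the transition state and a bond order of 0.20 for C5-C4. Among the bonds present from the start, the same structure has a bond order of 2.65 for C6-C4 and a bond order of 1.47 for C5-N7. Between the two molecules there is a flow of charge: partner A has given up 0.10 e of charge at the transition state, and partner B has taken up 0.10 e of charge at the transition state.

Now put the bond orders on a common scale. C2-C6 has made 18% of its change in bond order at the transition state, and C5-C4 has made 20% of its change in bond order. The two forming bonds have made 19% of their change in bond order on average. At the transition state, C5-C4 and C2-C6 are about equally far along. The path has a single stage. On the look of the saddle point as a whole, the blind forecast that the transition state would be early holds: this is an early transition state.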